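`CC(C)[S:2][O:4][CH2:1][C:5]#[C:6]C1CCC1`

S2 carries an isopropyl group and is bonded to O4. O4 is bonded to the methylene carbon C1, and C1 to the alkyne carbon C5. The other alkyne carbon, C6, bears a cyclobutyl ring. The step as drawn is `CC(C)[S:2][O:4][CH2:1][C:5]#[C:6]C1CCC1>>CC(C)[S@:2](=[O:4])[C:6](C1CCC1)=[C:5]=[CH2:1]`.

Which bonds must change? C6-S2 forms and C1-O4 breaks. C5-C1 rises to a double bond, and O4-S2 rises to a double bond. C6-C5 is triple on the left and double on the right. As drawn, from left to right, this step is a [2,3]-sigmatropic rearrangement of a propargylic sulfenate to an allenyl sulfoxide.

Where do the structures of this step come from? The saddle point and the minima on both sides were optimised at B3LYP-D3(BJ)/def2-SVP in gas phase. At the saddle point the reacting atoms form a ring of five atoms. Every other level here is a single point on those geometries.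

That leaves three open questions. How high is the barrier at each level? What reaction energy does each level give? How far does each barrier stand from the one at the geometry's own level?

The barrier comes first. What follows is electronic energy at B3LYP-D3(BJ)/def2-SVP in the gas phase, with each barrier counted from the reactant at its lowest located minimum, wherever nothing else is named. For the optimised structures themselves, the calculation gives a barrier of 22.6 kcal/mol in electronic energy above the reactant at its lowest located minimum at B3LYP-D3(BJ)/def2-SVP in the gas phase. The single points begin with a barrier of 24.5 kcal/mol in electronic energy above the reactant at its lowest located minimum at B3LYP/6-31G(d)//B3LYP-D3(BJ)/def2-SVP in the gas phase. Next stands a barrier of 25.6 kcal/mol in electronic energy above the reactant at its lowest located minimum at B3LYP/def2-SVP//B3LYP-D3(BJ)/def2-SVP in the gas phase. Then comes a barrier of 21.5 kcal/mol in electronic energy above the reactant at its lowest located minimum at B3LYP-D3(BJ)/6-31G(d)//B3LYP-D3(BJ)/def2-SVP in the gas phase. Another single point yields a barrier of 29.9 kcal/mol in electronic energy above the reactant at its lowest located minimum at M06-2X/6-31G(d)//B3LYP-D3(BJ)/def2-SVP in the gas phase. The final one comes to a barrier of 24.4 kcal/mol in electronic energy above the reactant at its lowest located minimum at ωB97X-D/def2-TZVP//B3LYP-D3(BJ)/def2-SVP in the gas phase.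

What separates the two ends of the step? The optimised structures have a 4.6 kcal/mol reaction energy in electronic energy between the reactant and the product, each at its lowest located minimum at B3LYP-D3(BJ)/def2-SVP in the gas phase. The single points begin with a 5.7 kcal/mol reaction energy in electronic energy between the reactant and the product, each at its lowest located minimum at B3LYP/6-31G(d)//B3LYP-D3(BJ)/def2-SVP in the gas phase. Next stands a 7.7 kcal/mol reaction energy in electronic energy between the reactant and the product, each at its lowest located minimum at B3LYP/def2-SVP//B3LYP-D3(BJ)/def2-SVP in the gas phase. Then comes a 2.6 kcal/mol reaction energy in electronic energy between the reactant and the product, each at its lowest located minimum at B3LYP-D3(BJ)/6-31G(d)//B3LYP-D3(BJ)/def2-SVP in the gas phase. Another single point yields an 8.9 kcal/mol reaction energy in electronic energy between the reactant and the product, each at its lowest located minimum at M06-2X/6-31G(d)//B3LYP-D3(BJ)/def2-SVP in the gas phase. The final one comes to a -3.4 kcal/mol reaction energy in electronic energy between the reactant and the product, each at its lowest located minimum at ωB97X-D/def2-TZVP//B3LYP-D3(BJ)/def2-SVP in the gas phase.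

How far, then, does each single point stand from the geometry's own level? Taking the levels in the same order, with B3LYP-D3(BJ)/def2-SVP as the reference, B3LYP/6-31G(d)//B3LYP-D3(BJ)/def2-SVP gives a barrier, counted from the reactant at its lowest located minimum, that is 1.9 kcal/mol higher, in electronic energy in the gas phase. Next, with B3LYP-D3(BJ)/def2-SVP as the reference, B3LYP/def2-SVP//B3LYP-D3(BJ)/def2-SVP gives a barrier, counted from the reactant at its lowest located minimum, that is 3.0 kcal/mol higher, in electronic energy in the gas phase. Then, with B3LYP-D3(BJ)/def2-SVP as the reference, B3LYP-D3(BJ)/6-31G(d)//B3LYP-D3(BJ)/def2-SVP gives a barrier, counted from the reactant at its lowest located minimum, that is 1.1 kcal/mol lower, in electronic energy in the gas phase. After that, with B3LYP-D3(BJ)/def2-SVP as the reference, M06-2X/6-31G(d)//B3LYP-D3(BJ)/def2-SVP gives a barrier, counted from the reactant at its lowest located minimum, that is 7.3 kcal/mol higher, in electronic energy in the gas phase. Finally, with B3LYP-D3(BJ)/def2-SVP as the reference, ωB97X-D/def2-TZVP//B3LYP-D3(BJ)/def2-SVP gives a barrier, counted from the reactant at its lowest located minimum, that is 1.8 kcal/mol higher, in electronic energy in the gas phase.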